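I start from the drawing: `O=[N+]([O-])[C@@H]1C[C@H:4]2[N:8]=[N:7][C@@H:6]1[CH:5]=[N:1]2>>O=[N+]([O-])[C@@H]1C[CH:4]=[N:1][CH:5]=[CH:6]1.[N:7]#[N:8]`.

The forecaster thought of an azo bridge leaving as dinitrogen. The step drawn here, read from left to right, is a retro-Diels-Alder loss of dinitrogen from the bicyclic adduct of an azine and an alkene.

I read the structure myself before going further. C4 and C6 are the bridgeheads. N7 and N8 are joined by a double bond, and they span those two carbons. N1 is bonded to C4 and double bonded to C5. C5 is bonded to C6. The next carbon round the ring from C6 carries the nitro group, and a methylene carbon leads back to C4. The ring left behind has six atoms.

Now the bookkeeping. Two bonds break: C6-N7 and N8-C4. C4-N1 rises to a double bond. C6-C5 rises to a double bond. N1-C5 drops to a single bond. N7-N8 becomes the triple bond of dinitrogen. I commit to that list and move on.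

The forecaster pictured both carbon-nitrogen bonds breaking in one motion. It reasoned that C6 could share its electron deficiency into an allyl-like system ending on N1. It argued that C4 would carry partial radical character less comfortably beside N1. The forecaster expected C6-N7 to stretch further than N8-C4 at the transition state. It judged that the nitro group should be too remote to reverse that ordering. The forecaster reasoned that conjugation through nitrogen in the product should ease the barrier. It reasoned that the six-membered ring left behind should help as well. The forecaster argued that the triple bond of dinitrogen should give the step a large push. It concluded that a step with such a push should have a transition state that was not late. It concluded that the transition state would be central with dinitrogen not yet free.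

I turn to the calculation. I want every energy on one footing, so I fix that now. Energies are given in free energy (harmonic, 1 atm) at ωB97M-V/def2-TZVP//B3LYP-D3(BJ)/def2-SVP in the gas phase, unless something else is named, and a barrier is counted from the minimum at the reactant end of the path.

What kind of point sits at the top? The optimised structure has a single imaginary frequency of 495i cm-1. The path has a single stage.

Where does the path end? The balance of the step is a reaction energy of -47.8 kcal/mol in free energy (harmonic, 1 atm) between the minima at the two ends of the path at ωB97M-V/def2-TZVP//B3LYP-D3(BJ)/def2-SVP in the gas phase.

How high is the top? The climb comes out as a 7.8 kcal/mol barrier in free energy (harmonic, 1 atm) above the minimum at the reactant end of the path at ωB97M-V/def2-TZVP//B3LYP-D3(BJ)/def2-SVP in the gas phase. The blind forecast of 27.0 kcal/mol for the barrier in free energy (harmonic, 1 atm) above the minimum at the reactant end of the path at ωB97M-V/def2-TZVP//B3LYP-D3(BJ)/def2-SVP in the gas phase lies 19.2 kcal/mol over the calculated value.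

Next comes the geometry, one breaking bond at a time. I take the bond to C6. The two structures give a C6-N7 distance of 1.52 Å at the reactant end of the path and then a C6-N7 distance of 1.86 Å at the transition state. The forecast of 2.30 Å for C6-N7 is 0.44 Å longer than the calculated value.

Now the bond to C4. Here I find an N8-C4 distance of 1.51 Å at the reactant end of the path and then an N8-C4 distance of 1.77 Å at the transition state. The forecast of 2.10 Å for N8-C4 is 0.33 Å longer than the calculated value.

I look at the motion across the saddle point. Of the stretching of the two breaking bonds in the imaginary mode, C6-N7 makes up 52%, and of the stretching of the two breaking bonds in the imaginary mode, N8-C4 makes up 48%.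

Lengths are one measure and bonding is another. By bond order is meant the Wiberg bond order in the IAO basis, by charge the IAO charge, at B3LYP-D3(BJ)/def2-SVP. The saddle point holds C6-N7 with a bond order of 0.56 at the transition state and N8-C4 with a bond order of 0.61. The departing pair of nitrogens has N7-N8 with a bond order of 2.33. In the ring I find C6-C5 with a bond order of 1.24, C4-N1 with a bond order of 1.25 and N1-C5 with a bond order of 1.60.

The bridge atoms carry charge too. At one of them I note -0.10 e on N7 at the reactant end of the path and -0.06 e on N7 at the transition state. Its partner has -0.10 e on N8 at the reactant end of the path and -0.06 e on N8 at the transition state.

How far have the bonds come? C6-N7 has made 39% of its change in bond order, and N8-C4 has made 34% of its change in bond order. The two breaking bonds have made 37% of their change in bond order on average. The blind forecast that the transition state would be central does not hold: the transition state is early.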